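What the forecaster could see was a pair of drawings and a list of bonds; what it could not see was any number from the calculation. The reactant `N[CH:2]1[CH2:3][O:6][CH:9]1O` is a ring of four atoms, C2, C3, O6 and C9, with an amino group on C2 and a hydroxyl group on C9, while C3 is a plain methylene carbon. The products are `N/[CH:2]=[CH:9]\O` and `[O:6]=[CH2:3]`. Reading one drawing against the other, C2-C3 breaks and C9-O6 breaks, C9-C2 rises to a double bond and C3-O6 rises to a double bond. No new bond is drawn anywhere. The level of theory, the medium and the questions were also in view: the height of the barrier, the lengths of the two breaking bonds at the saddle point, and where that saddle point lies between the two ends.

The forecaster reasoned that the substituents would treat the two breaking bonds unequally. It reasoned that stretching C9-O6 would place positive charge on C9, where the hydroxyl oxygen could support it, and that the matching negative charge would rest on O6. Opening C2-C3 was thought to put negative charge on C3, where the forecaster pictured nothing to take it up. The carbon-oxygen bond was therefore expected to be the more stretched of the two at the saddle point, and C2-C3 was expected to be stretched to a lesser degree. For the barrier, the forecaster argued that two sigma bonds would have to be given up with no new bond as compensation. It also argued that the amino and hydroxyl groups should ease that cost relative to an unsubstituted ring. As to position, the forecaster judged that the saddle point would be central.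

The geometry comes before any energy. At the start, the optimised structure has C2-C3 measuring 1.54 Å at the reactant end of the path and C9-O6 measuring 1.42 Å. The reacting atoms form a ring of four atoms at the saddle point, which carries a single imaginary frequency of 948i cm-1. There the carbon-carbon bond of the ring appears with C2-C3 measuring 1.77 Å at the transition state. For this distance, the forecast of 1.92 Å for C2-C3 was 0.15 Å too long, which counts as a hit. The bond from C9 to the ring oxygen is found with C9-O6 measuring 2.25 Å. The forecast of 2.10 Å for C9-O6 was 0.15 Å too short, which counts as a hit.

Lengths alone leave open how much bonding remains, and for that a definition is needed: by bond order is meant the Wiberg bond order in the IAO basis, by charge the IAO charge, at B3LYP-D3(BJ)/def2-SVP. On this scale the saddle point keeps a C2-C3 bond order of 0.62 at the transition state and a C9-O6 bond order of 0.23. The other two bonds of the ring stand at a C9-C2 bond order of 1.16 and a C3-O6 bond order of 1.29. Expressed as progress, C2-C3 stands at 37% of its change in bond order, and C9-O6 stands at 76% of its change in bond order. The motion along the imaginary mode is shared out differently: C2-C3 makes up 54% of the stretching of the two breaking bonds in the imaginary mode. The calculation also assigns a synchronicity of 0.65 at the transition state, and the path has a single stage. Across the pair, on average the two breaking bonds stand at 57% of their change in bond order at the transition state. On the location of the saddle point between the two ends, the blind forecast that the transition state would be central holds: the saddle point is central.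

There remains the energy, and a convention must be fixed for it: energies are given in electronic energy at ωB97M-V/def2-TZVP//B3LYP-D3(BJ)/def2-SVP in the gas phase, unless something else is named, and a barrier is counted from the minimum at the reactant end of the path. From one end to the other the path shows a reaction energy of 10.8 kcal/mol in electronic energy between the minima at the two ends of the path at ωB97M-V/def2-TZVP//B3LYP-D3(BJ)/def2-SVP in the gas phase. The dependence on the functional can be read from the other two treatments of the same geometries. One of them yields a barrier in electronic energy above the minimum at the reactant end of the path at B3LYP-D3(BJ)/def2-SVP in the gas phase that comes to 58.5 kcal/mol. Another yields a barrier in electronic energy above the minimum at the reactant end of the path at M06-2X/def2-TZVP//B3LYP-D3(BJ)/def2-SVP in the gas phase that comes to 61.2 kcal/mol. The reference treatment of this discussion arrives at a barrier in electronic energy above the minimum at the reactant end of the path at ωB97M-V/def2-TZVP//B3LYP-D3(BJ)/def2-SVP in the gas phase that comes to 60.1 kcal/mol. Set against this last value, the blind forecast of 50.0 kcal/mol for the barrier in electronic energy above the minimum at the reactant end of the path at ωB97M-V/def2-TZVP//B3LYP-D3(BJ)/def2-SVP in the gas phase was 10.1 kcal/mol too low.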